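The reactant `C=[C:5]([CH2:6][OH:8])OC(C)=[C:2]=[O:9]` carries two functional ends joined through an ether oxygen. On one side stands C5, an alkene carbon that bears a terminal methylene group, the ether oxygen and the hydroxymethyl group made of C6, O8 and H8. On the other side stands the ketene: C2 is doubly bonded to O9 and to a carbon that bears a methyl group and the same ether oxygen. With labels the step is `C=[C:5](OC(C)=[C:2]=[O:9])[CH2:6][OH:8]>>[O:8]=[CH2:6].C=[C:5]1OC(C)=[C:2]1[OH:9]`. Reading the two sides against each other, C5-C2 forms and closes a ring of four atoms, O9-H8 forms, C6-C5 breaks and O8-H8 breaks. The atoms C6 and O8 leave as `[CH2:6]=[O:8]`, and what remains is `C=[C:5]1OC(C)=[C:2]1[OH:9]`. The reacting atoms H8, O8, C6, C5, C2 and O9 make up a ring of six atoms at the transition state.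

From the structures alone, the forecaster reasoned that the ketene carbon would be the electrophile and the oxygen-bearing alkene carbon its nucleophilic partner (mistaking the latter for the enol ether's nucleophilic end, which is the terminal methylene carbon), so that the new carbon-carbon contact should develop first. The forecaster thought that the carbon-carbon bond to the hydroxymethyl group would weaken only once ring closure and hydrogen transfer had begun. The forecaster concluded that the transition state would be central, and it reasoned that the path would run in two stages, ring closure with hydrogen transfer and then loss of formaldehyde. For the barrier, the forecaster argued that the four-membered ring and the cleavage of a carbon-carbon single bond would keep it high, and it thought that the new carbonyl group would offset this only in part.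

Two conventions are needed to follow the path. On the energies, what follows is electronic energy at B3LYP-D3(BJ)/def2-SVP in the gas phase wherever nothing else is named, with each barrier counted from the minimum at the reactant end of the path. On the bonds, the bond orders are of Wiberg's kind, in the IAO basis.

The place to start is the reactant end of the stretch, where the question is how the four changing bonds stand: at 1% of the stretch of the path in which the bonds change the electronic energy at B3LYP-D3(BJ)/def2-SVP in the gas phase is 11.0 kcal/mol above the minimum at the reactant end of the path, with C5-C2 at 2.37 Å (bond order 0.04), O9-H8 at 1.82 Å (0.06), C6-C5 at 1.55 Å (0.95), O8-H8 at 0.97 Å (0.81).

Where does the top of the path lie? The calculation puts it so: the transition state comes at 61% of the stretch of the path in which the bonds change. On the position: the blind forecast that the transition state would be central holds: judged by how far the bond changes have come, the transition state is central. The height of that point comes out of the calculation as a barrier of 52.3 kcal/mol in electronic energy above the minimum at the reactant end of the path at B3LYP-D3(BJ)/def2-SVP in the gas phase. A single-point energy on the same geometries gives a barrier of 57.3 kcal/mol in electronic energy above the minimum at the reactant end of the path at ωB97M-V/def2-TZVP//B3LYP-D3(BJ)/def2-SVP in the gas phase. On the height: the blind forecast of 39.0 kcal/mol for the barrier in electronic energy above the minimum at the reactant end of the path at B3LYP-D3(BJ)/def2-SVP in the gas phase came out 13.3 kcal/mol too low.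

Beyond the top, the thing to look at is the hydrogen H8 between its two oxygen atoms, alongside the two carbon-carbon distances: at 76% of the stretch of the path in which the bonds change the electronic energy at B3LYP-D3(BJ)/def2-SVP in the gas phase is 42.7 kcal/mol above the minimum at the reactant end of the path, with C5-C2 at 1.58 Å (bond order 0.88), O9-H8 at 1.08 Å (0.58), C6-C5 at 2.15 Å (0.21), O8-H8 at 1.36 Å (0.27).

Do the bonds change one after the other? For ring closure and hydrogen transfer the calculation gives a sequence: along the path C5-C2 changes before O9-H8. The same holds for the hydroxyl bond, in that along the path O8-H8 lags behind C5-C2. On the two carbon-carbon bonds: the blind forecast that C5-C2 would change before C6-C5 along the path has the numbers leaning its way: they put C5-C2 ahead, though not by enough on every measure for a firm call. On the shape of the path: the forecast that the path would run in two stages does not hold: the path has a single stage.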